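In `C[C:8]([CH:5]=[CH2:9])=[CH2:1].CC[C:3]#[C:2]C(=O)OC>>CC[C:3]1=[C:2](C(=O)OC)[CH2:9][CH:5]=[C:8](C)[CH2:1]1`, a methyl group sits on C8, next to the reacting end C1, an ethyl group sits on C3, and a methyl ester group sits on C2. As drawn, from left to right, this step is a Diels-Alder reaction with an alkyne as the dienophile. Turning an acyl group about its bond to the alkyne carbon can give more than one saddle point, and only one of them is given here, so its barrier is not shown to be the lowest; in a check of twelve reactions of ester and ketone alkynes (b3lyp-d3bj with def2-svp, three starts each, one group turned) two or three were found, the next about as high as the lowest on ten. The left side holds two open-chain molecules. One is a diene with the four-carbon chain C1, C8, C5 and C9, in which the double bonds C1-C8 and C5-C9 are joined through the single bond C5-C8; C1 and C9 are its terminal methylene carbons, and C5 carries one hydrogen. The other is an alkyne with the triple bond C2-C3. The right side holds one molecule, a six-membered carbocycle made up of C1, C3, C2, C9, C5 and C8. Two bonds form: C9-C2 joins a methylene end to the ester-bearing carbon, and C1-C3 joins the other methylene end to the ethyl-bearing carbon. No connection between atoms is lost. C5-C8 rises to a double bond, C9-C5 drops to a single bond, and C8-C1 drops to a single bond. C2-C3, triple on the left, is a double bond on the right. In the ring, C1 and C9 are methylene carbons that separate the double bonds C2-C3 and C5-C8. The comparison is of electronic energies in the gas phase; by reaction energy is meant the difference between the separate, relaxed molecules of the two sides; one set of geometries, optimised at B3LYP-D3(BJ)/def2-SVP, serves both levels. For this step the calculation gives a reaction energy of -58.9 kcal/mol at B3LYP/def2-SVP and of -68.4 kcal/mol at B3LYP-D3(BJ)/def2-SVP; the shift is -9.5 kcal/mol. Within the class, over 393 counted steps, the same change of level shifts the reaction energy by -9.3 kcal/mol in the median, by -11.8 kcal/mol to -7.0 kcal/mol in eight of ten; this step, not one of those counted, lies inside that span. As to a further step of the class, the estimate of the reaction energy at B3LYP-D3(BJ)/def2-SVP is the value at B3LYP/def2-SVP less 9.3 kcal/mol, allowing 2.5 kcal/mol, as far as that span reaches from the median; the margin is on the shift between the two levels alone, not on how accurate either level is. This step by the rule: -58.9 kcal/mol less 9.3 kcal/mol comes to -68.2 kcal/mol; the calculation at B3LYP-D3(BJ)/def2-SVP has -68.4 kcal/mol, 0.2 kcal/mol away, inside the margin; the rule aside, 9.5 kcal/mol separates the value at B3LYP/def2-SVP from the value at B3LYP-D3(BJ)/def2-SVP.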